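What would somebody make of `C[C@H](O)[C-:5](C)[NH+:8]=[C:1](C)C` on seeing nothing but the drawing? The forecaster thought of a ring closure at once. It reasoned that C5 and C1 are the two termini of a three-atom system running through N8. It pictured the open dipole becoming a three-membered ring amine once the termini join.

What has to be known to guess a barrier from that? The forecaster argued that the alkyl groups around the termini would do nothing to spread the separated charges. It reasoned that the gas phase would offer no screening either, so the open form should be a high-energy species. The forecaster concluded that closure should be strongly downhill. It inferred that such a step should have a transition state resembling the reactant, with the termini still apart. The forecaster judged that the methyl groups and the hydroxyl group would add little to the climb. A low barrier was therefore expected.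

Now the structures themselves. In the reactant, C5 carries a formal negative charge and N8 a formal positive one, and N8 is drawn with a double bond to C1. In the product `CC(O)[C:5]1(C)[C:1](C)(C)[NH:8]1` the bond C5-C1 forms, and C5, C1 and N8 make up a ring of three atoms with no formal charges left. The reacting atoms at the saddle point form that same ring of three.

How close are the two carbons at the saddle point? The calculation gives a C5-C1 distance of 2.09 Å at the transition state. What does that distance mean in terms of bonding? A convention is needed here: the charges are IAO charges and the bond orders are of Wiberg's kind, in the IAO basis, at B3LYP-D3(BJ)/def2-SVP on the data set's geometries. With it the calculation finds a bond order of 0.53 for C5-C1 at the transition state, alongside a bond order of 1.17 for C5-N8 and a bond order of 1.20 for C1-N8. On the share of the change: C5-C1 has made 33% of its change in bond order. And the charges on the two termini? The calculation shows C5 with a charge of 0.03 e and C1 with a charge of 0.09 e.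

How high is the climb? Before any energy, the convention: the level is B3LYP-D3/TZVP in the gas phase and the energies are given in electronic energy, unless something else is named; a barrier is counted from the reactant as the data set optimised it on its own. The energies are the RGD1 data set's own, at B3LYP-D3/TZVP; the set assigned the saddle point to this reaction with a trained classifier and reports no path followed from it at a DFT level; bond orders and charges are ours, at B3LYP-D3(BJ)/def2-SVP on the data set's geometries. The calculation gives a barrier in electronic energy at B3LYP-D3/TZVP in the gas phase (above the reactant as the data set optimised it on its own) that comes to 24.9 kcal/mol. What stands on the other side? The closure comes with a reaction energy in electronic energy at B3LYP-D3/TZVP in the gas phase (between the molecules of the two sides, each as the data set optimised it on its own) that comes to -18.0 kcal/mol. Opening the ring again faces a 42.9 kcal/mol reverse barrier in electronic energy at B3LYP-D3/TZVP in the gas phase (above the product as the data set optimised it on its own).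

That leaves the three items on which the forecaster committed itself. On the distance between the termini: the blind forecast of 2.15 Å for C5-C1 at the transition state is 0.06 Å longer than the calculated value and counts as a hit. On the position of the transition state: the blind forecast that the transition state would be early holds: the transition state is early. On the barrier: the blind forecast of 10.0 kcal/mol for the barrier in electronic energy at B3LYP-D3/TZVP in the gas phase (above the reactant as the data set optimised it on its own) lies 14.9 kcal/mol under the calculated value.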